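How high is the barrier for `c1coc([C:1]([C:9]2=[C:3]([CH3:6])CCC2)=[O:2])c1>>c1coc(/[C:1](=[C:9]2\CCC[C:3]2=[CH2:6])[OH:2])c1`, and what does its transition state look like?

The forecaster pictured a hydrogen reaching across a closed cycle of atoms, from the methyl carbon C6 to the carbonyl oxygen O2. Let us follow that thought through the drawing. On the left, C1 carries O2 and a furan ring, and it is joined to C9. C9 is double bonded to C3 in a five-membered ring, and C3 bears the methyl carbon C6, which holds H6. On the right, O2 bears the former H6, C1 is double bonded to C9, and C3 is double bonded to C6, while C3-C9 and C1-O2 have become single bonds. The furan ring and the five-membered ring stay in place throughout.

The step drawn here, read from left to right, is a [1,5] sigmatropic shift of hydrogen from a methyl group, cis to the carbonyl group, to the oxygen of an enone or enal, giving a dienol.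

Now the reasoning toward a barrier. The forecaster argued that the cost would come from bending the methyl hydrogen over toward the oxygen and from partly losing the carbonyl bond. The furan ring on C1 should help stabilize the developing double bond at C1. The five-membered ring was thought to keep the methyl group near the oxygen at little conformational cost. The forecaster concluded that the dienol should be less stable than the ketone, since a carbonyl bond would be traded for a carbon-carbon double bond plus an enol. The forecaster reasoned that an uphill step should push the transition state toward the product side. The breaking bond H6-C6 should be considerably stretched, and the forming bond H6-O2 should be fairly short. The forecaster expected a late transition state and gave a figure for the barrier and for each of the two lengths.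

Let us take these one at a time, beginning with the height of the climb. Unless the sentence names something else, read every energy as free energy (harmonic, 1 M) at ωB97M-V/def2-TZVP on geometries from B3LYP-D3(BJ)/def2-SVP in the gas phase and every barrier as measured from the minimum at the reactant end of the path. For this step the calculation gives a 30.4 kcal/mol barrier at ωB97M-V/def2-TZVP//B3LYP-D3(BJ)/def2-SVP in the gas phase, in free energy (harmonic, 1 M), above the minimum at the reactant end of the path. The blind forecast of 33.0 kcal/mol for the barrier in free energy (harmonic, 1 M) above the minimum at the reactant end of the path at ωB97M-V/def2-TZVP//B3LYP-D3(BJ)/def2-SVP in the gas phase turned out 2.6 kcal/mol too high. The step as a whole comes with a reaction energy of 14.4 kcal/mol at ωB97M-V/def2-TZVP//B3LYP-D3(BJ)/def2-SVP in the gas phase, in free energy (harmonic, 1 M), between the minima at the two ends of the path.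

Next we go to the saddle point itself, where the hydrogen is caught in passage. The optimised structure has a single imaginary frequency of 1789i cm-1. Of the stretching of the two forming and breaking bonds in the imaginary mode, H6-O2 makes up 55%.

Now the two lengths, and the carbon side comes up for inspection here. The breaking bond begins with H6-C6 at 1.10 Å at the reactant end of the path and reaches H6-C6 at 1.40 Å at the transition state. The forecast of 1.45 Å for H6-C6 turned out 0.05 Å too long, which counts as a hit. Turning to the oxygen side, the optimised saddle point has H6-O2 at 1.24 Å. The forecast of 1.25 Å for H6-O2 turned out 0.01 Å too long, which counts as a hit. The same bond finishes with H6-O2 at 0.97 Å at the product end of the path.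

One convention remains to be named for the last question. The charges are IAO charges and the bond orders are of Wiberg's kind, in the IAO basis, at B3LYP-D3(BJ)/def2-SVP. With that in hand, look at the saddle point bond by bond. The hydrogen in transit shows a bond order of 0.42 for H6-O2 at the transition state and a bond order of 0.43 for H6-C6. The carbon framework around it shows a bond order of 1.36 for C6-C3 and a bond order of 1.37 for C3-C9. At the carbonyl end we find a bond order of 1.32 for C9-C1 and a bond order of 1.34 for C1-O2. H6-O2 stands at 52% of its change in bond order, and H6-C6 stands at 56% of its change in bond order. The two forming and breaking bonds have made 54% of their change in bond order on average. The blind forecast that the transition state would be late does not hold: this is a central transition state.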